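`CC[C:2]#[N+:6][O-:3].CC/[CH:9]=[CH:7]/C=O`

Begin with the ring of five reacting atoms at the saddle point, C2, N6, O3, C7 and C9, in this reaction: `CC[C:2]#[N+:6][O-:3].CC/[CH:9]=[CH:7]/C=O>>CC[C:2]1=[N:6][O:3][C@H:7](C=O)[C@H:9]1CC`. The step drawn here, read from left to right, is a 1,3-dipolar cycloaddition of a nitrile oxide to an alkene.

What does the left-hand molecule bring? It brings a chain of three atoms: C2, N6 and O3. C2 carries an ethyl group and is joined to N6 by a triple bond. N6 is joined to O3 by a single bond, and the drawing puts a formal positive charge on N6 and a formal negative charge on O3. So the two ends of the chain are C2 and O3, and neither of them bears a hydrogen.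

And the right-hand molecule? It is an aldehyde with five carbons, drawn trans about the double bond between C9 and C7. C9 carries an ethyl group and one hydrogen. C7 carries one hydrogen and the formyl group, and the carbon-oxygen double bond of that formyl group is absent from the list of bonds that change.

Which atoms pair up? You join C2 to C9 and O3 to C7, and you have the two bonds that form: C2-C9 and O3-C7. What becomes of the bonds already in place? C2-N6 drops from a triple to a double bond, and C9-C7 drops to a single bond. N6-O3 is drawn single on both sides of the arrow.

What is new in the product? It has a ring holding all of C2, N6, O3, C7 and C9, and its drawing carries zero formal charge on N6 and O3. C7 now bears O3 beside its formyl group, C9 bears C2 beside its ethyl group, and both are stereocentres as drawn.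

Counted from the separated molecules; in this class two molecules meet at the saddle point; all at B3LYP-D3(BJ)/def2-SVP, geometries and harmonic frequencies too, as ideal gases at 298.15 K and 1 atm each. From electronic to Gibbs free energy a barrier adds three changes: zero-point energy, thermal enthalpy, and entropy times minus the temperature. This reaction's barrier: 7.3 kcal/mol in electronic energy, 21.0 kcal/mol in free energy; the correction is +13.7 kcal/mol. By itself the entropy term is +13.2 kcal/mol: two molecules that moved freely are one unit at the saddle point, and that motion is now vibration. 1,460 reactions of the class are counted: their median correction is +13.2 kcal/mol, and four of five run from +11.6 kcal/mol to +14.5 kcal/mol; here it lies inside that range. What to try on a further reaction of the class: add 13.2 kcal/mol, allow a margin of 1.6 kcal/mol; at least four cases in five stayed inside that. Here: 7.3 kcal/mol plus 13.2 kcal/mol makes 20.5 kcal/mol, against 21.0 kcal/mol computed: 0.5 kcal/mol apart, inside the margin.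

How often such an estimate holds was counted on some computed cases of the class; for further cases it may hold less often.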